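`CNC(=O)[C@H:7]([CH2:4][CH:8]=[CH2:5])[CH:2]=[CH2:1]`

What barrier does each of twelve members of one rearrangement have when only the group on C7 varies, and which other quantity changes along with that barrier?

C7 is itself a reacting atom. It is bonded to the varying group, to one hydrogen, to C4, which leads through C8 to the end carbon C5, and to C2, which leads to the end carbon C1. The methylcarbamoyl member shows this arrangement: `CNC(=O)[C@H:7]([CH2:4][CH:8]=[CH2:5])[CH:2]=[CH2:1]>>CNC(=O)/[CH:7]=[CH:2]\[CH2:1][CH2:5][CH:8]=[CH2:4]`. In every member C5-C1 forms and C4-C7 breaks. C8-C4 rises to a double bond and C7-C2 rises to a double bond, while C5-C8 drops to a single bond and C2-C1 drops to a single bond. The reacting atoms form a ring of six atoms at the transition state. The group stays on C7, directly on the breaking bond C4-C7, and C1 and C5, where the new bond closes, carry only hydrogens.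

What differs is the atom through which the group joins C7. Oxygen joins it in the phenoxy, tert-butoxy and ethoxy members (`[CH2:5]=[CH:8][CH2:4][C@@H:7]([CH:2]=[CH2:1])Oc1ccccc1`, `[CH2:5]=[CH:8][CH2:4][C@H:7]([CH:2]=[CH2:1])OC(C)(C)C`, `[CH2:5]=[CH:8][CH2:4][C@H:7]([CH:2]=[CH2:1])OCC`). Nitrogen joins it in the nitro member, `[CH2:5]=[CH:8][CH2:4][C@H:7]([CH:2]=[CH2:1])[N+](=O)[O-]`. Carbon joins it in the other eight: a chain carbon in the propyl member, `[CH2:5]=[CH:8][CH2:4][C@H:7]([CH:2]=[CH2:1])CCC`, a carbonyl carbon in the methylcarbamoyl member, and a ring carbon in the 3-fluorophenyl, 4-fluorophenyl, 3,5-difluorophenyl, 4-chlorophenyl, 4-hydroxyphenyl and 3-furyl members (`[CH2:5]=[CH:8][CH2:4][C@H:7]([CH:2]=[CH2:1])c1ccc(O)cc1`, `[CH2:5]=[CH:8][CH2:4][C@H:7]([CH:2]=[CH2:1])c1ccoc1`). On the five phenyl rings each halogen or hydroxy group stands on a ring carbon that is not next to the one joined to C7.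

How high is the climb in these groups? What follows is electronic energy at ωB97M-V/def2-TZVP on geometries from B3LYP-D3(BJ)/def2-SVP in the gas phase wherever nothing else is named, with each barrier counted from the reactant at its lowest located minimum. Set the carbonyl-bound group beside a ring-bound one: the barrier in electronic energy above the reactant at its lowest located minimum at ωB97M-V/def2-TZVP//B3LYP-D3(BJ)/def2-SVP in the gas phase for the methylcarbamoyl member, 37.2 kcal/mol, is lower than that for the 3-fluorophenyl member, 39.3 kcal/mol. For a ring-bound member and an oxygen-bound one, the barrier in electronic energy above the reactant at its lowest located minimum at ωB97M-V/def2-TZVP//B3LYP-D3(BJ)/def2-SVP in the gas phase for the 4-fluorophenyl member, 39.3 kcal/mol, and that for the phenoxy member, 38.4 kcal/mol, are about the same. An oxygen-bound member meets the chain-bound one: the barrier in electronic energy above the reactant at its lowest located minimum at ωB97M-V/def2-TZVP//B3LYP-D3(BJ)/def2-SVP in the gas phase for the tert-butoxy member, 37.9 kcal/mol, and that for the propyl member, 38.6 kcal/mol, are about the same. The nitrogen-bound member has a ring-bound partner: the barrier in electronic energy above the reactant at its lowest located minimum at ωB97M-V/def2-TZVP//B3LYP-D3(BJ)/def2-SVP in the gas phase for the 4-chlorophenyl member, 39.3 kcal/mol, is higher than that for the nitro member, 38.0 kcal/mol. Within the ring-bound group, the barrier in electronic energy above the reactant at its lowest located minimum at ωB97M-V/def2-TZVP//B3LYP-D3(BJ)/def2-SVP in the gas phase for the 3-furyl member, 38.4 kcal/mol, and that for the 3,5-difluorophenyl member, 39.2 kcal/mol, are about the same. One oxygen-bound and one ring-bound member complete the set: the barrier in electronic energy above the reactant at its lowest located minimum at ωB97M-V/def2-TZVP//B3LYP-D3(BJ)/def2-SVP in the gas phase for the ethoxy member, 39.5 kcal/mol, and that for the 4-hydroxyphenyl member, 39.2 kcal/mol, are about the same. The twelve barriers cover a range of 2.3 kcal/mol between the lowest and the highest value of the barrier in electronic energy above the reactant at its lowest located minimum at ωB97M-V/def2-TZVP//B3LYP-D3(BJ)/def2-SVP in the gas phase in the series.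

Now the reaction energies, group by group. The nitrogen-bound group gives a reaction energy for the nitro member of 2.8 kcal/mol in electronic energy between the separate, relaxed molecules of the two sides at ωB97M-V/def2-TZVP//B3LYP-D3(BJ)/def2-SVP in the gas phase. The chain-bound group gives a reaction energy for the propyl member of 0.0 kcal/mol in electronic energy between the separate, relaxed molecules of the two sides at ωB97M-V/def2-TZVP//B3LYP-D3(BJ)/def2-SVP in the gas phase. The carbonyl-bound group gives a reaction energy for the methylcarbamoyl member of 0.0 kcal/mol in electronic energy between the separate, relaxed molecules of the two sides at ωB97M-V/def2-TZVP//B3LYP-D3(BJ)/def2-SVP in the gas phase. Among the oxygen-bound groups the calculation has a reaction energy for the tert-butoxy member of -3.8 kcal/mol in electronic energy between the separate, relaxed molecules of the two sides at ωB97M-V/def2-TZVP//B3LYP-D3(BJ)/def2-SVP in the gas phase. Its ethoxy neighbour has a reaction energy for the ethoxy member of -1.4 kcal/mol in electronic energy between the separate, relaxed molecules of the two sides at ωB97M-V/def2-TZVP//B3LYP-D3(BJ)/def2-SVP in the gas phase. Among the ring-bound groups stands a reaction energy for the 3-furyl member of -2.7 kcal/mol in electronic energy between the separate, relaxed molecules of the two sides at ωB97M-V/def2-TZVP//B3LYP-D3(BJ)/def2-SVP in the gas phase. Does the reaction energy go along with the barrier here?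

Among the twelve members, in fourteen of the twenty-one pairs that differ in both, the lower barrier in electronic energy above the reactant at its lowest located minimum at ωB97M-V/def2-TZVP//B3LYP-D3(BJ)/def2-SVP in the gas phase goes with the higher reaction energy between the separate, relaxed molecules of the two sides, in the other seven with the lower: the two do not go one way together; in two further pairs the barrier differs though the reaction energy does not.

Now the transition state itself. Bond orders are Wiberg bond orders in the IAO basis, at B3LYP-D3(BJ)/def2-SVP. How far have the forming and breaking bonds come? The transition state is central in all twelve members. On average the two forming and breaking bonds stand at 50% of their change in bond order at the transition state of the propyl member, and on average the two forming and breaking bonds stand at 47% of their change in bond order at the transition state of the methylcarbamoyl member.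

What are the distances of the forming C5-C1 and the breaking C4-C7? C5-C1 at the transition state of the propyl member, 2.10 Å, and C4-C7, 2.10 Å, are about the same, and C5-C1 at the transition state of the methylcarbamoyl member, 2.16 Å, is longer than C4-C7, 2.11 Å. The nitrogen-bound group has 2.12 Å for C5-C1 and 2.09 Å for C4-C7 at the transition state of the nitro member.

How evenly do the two bonds change? The calculation arrives at a synchronicity of 0.95 at the transition state of the propyl member, a synchronicity of 0.90 at the transition state of the nitro member and a synchronicity of 0.84 at the transition state of the 4-chlorophenyl member.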